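Two hydrogens on one molecule and two rings on the carbonyl carbon of the other are what the drawing puts at the reacting atoms: `[CH:7]#[N+:1][NH-:5].c1ccc([C:3](c2ncco2)=[O:4])cc1>>c1ccc([C@@:3]2(c3ncco3)[NH:5][N:1]=[CH:7][O:4]2)cc1`. As drawn, from left to right, this step is a 1,3-dipolar cycloaddition of a nitrile imine to a carbonyl group.

One partner, `[CH:7]#[N+:1][NH-:5]`, is a chain of three heavy atoms. C7 carries one hydrogen and is triply bonded to N1, which stands in the middle of the chain with a formal plus charge. N5 at the far end carries one hydrogen and a formal minus charge.

The other partner, `c1ccc([C:3](c2ncco2)=[O:4])cc1`, is a ketone. Its carbonyl carbon C3 is double-bonded to O4 and carries a phenyl ring and an oxazole ring. The oxazole is attached through the ring carbon that lies between its nitrogen and its oxygen, and both of those ring atoms stand two bonds from C3.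

Two bonds form: C7-O4 joins the carbon end of the chain to the carbonyl oxygen, and N5-C3 joins the nitrogen end to the carbonyl carbon. The triple bond C7-N1 becomes a double bond, and O4-C3 drops to a single bond. The product, `c1ccc([C@@:3]2(c3ncco3)[NH:5][N:1]=[CH:7][O:4]2)cc1`, carries no formal charges. Its new ring has five atoms, with the two nitrogens adjacent and C3 between O4 and N5. C3 now has four different neighbours, the phenyl ring, the oxazole ring, O4 and N5, and it is drawn as a stereocentre of one configuration.

Each barrier stands above the separated molecules; no structure was relaxed in a solvent model: each such model acts on the gas-phase geometries as they are; all barriers rest on electronic energies from B3LYP-D3(BJ)/def2-SVP. For this step the calculation gives a barrier of 4.7 kcal/mol in the gas phase and of 7.4 kcal/mol in a conductor-like polarizable continuum model of acetonitrile; the shift with the change of medium is +2.7 kcal/mol. Looking at all 54 counted steps of this class, the shift of the barrier has +2.9 kcal/mol as its median and +1.8 kcal/mol to +4.0 kcal/mol as the span of eight in ten; this step is one of the counted; it lies within that span. As for a further step of this class, add 2.9 kcal/mol to the value in the gas phase, and the result estimates that step's barrier in the conductor-like model of acetonitrile; that estimate has a margin of 1.1 kcal/mol (so far does the span reach from its median); no error of a continuum model is in that margin, only the spread of the shift. Worked through for this step, 4.7 kcal/mol plus 2.9 kcal/mol equals 7.6 kcal/mol; the barrier computed in the conductor-like model of acetonitrile is 7.4 kcal/mol, and that leaves 0.2 kcal/mol, inside the margin; the barrier in the gas phase, left as it is, lies 2.7 kcal/mol from the value computed in the conductor-like model of acetonitrile.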